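What becomes of this chlorinated four-membered ketone when its ring opens?

The groups around the reacting atoms can be read straight from the drawing: `O=[C:2]1[CH:5]=[C:8](C2OCCO2)[C@H:7]1Cl>>O=[C:2]=[CH:5]/[C:8](C1OCCO1)=[CH:7]/Cl`. On the left stands a ring of four carbons, C2, C5, C8 and C7. C2 carries the ketone oxygen, and C5 carries one hydrogen. C7 carries a chlorine and one hydrogen and is a stereocentre as drawn. C8 carries a saturated five-membered ring with two oxygen atoms, attached through the carbon that lies between those oxygens.

As drawn, from left to right, this step is an electrocyclic ring opening of a cyclobutenone to a vinylketene.

The molecule on the right is an open chain. At one end stands the ketene unit, made of the oxygen, C2 and C5. At the other end stands an alkene, C8 and C7, with the chlorine on C7 and the five-membered ring on C8. To get there, C2-C7 breaks, and this is the one bond lost outright. C2-C5 rises to a double bond, C8-C7 rises to a double bond, and C5-C8 drops to a single bond. In the product, C2 has two neighbours, the oxygen and C5. C7, the stereocentre on the left, is an alkene carbon on the right.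

Both levels are run on one set of geometries, from B3LYP-D3(BJ)/def2-SVP; by reaction energy is meant the difference between the reactant and the product, each at its lowest located minimum; the comparison is of electronic energies in the gas phase. From B3LYP-D3(BJ)/def2-SVP to ωB97M-V/def2-TZVP this step's reaction energy goes from -7.2 kcal/mol to -4.1 kcal/mol: the reaction energy shifts by +3.1 kcal/mol. Within the class, over 919 counted steps, the shift has its median at +2.6 kcal/mol; +1.2 kcal/mol to +4.1 kcal/mol holds eight of ten; this step is among those counted and lies inside that span. On a further step of the class, the reaction energy at ωB97M-V/def2-TZVP is estimated as the one at B3LYP-D3(BJ)/def2-SVP plus 2.6 kcal/mol, usually to within 1.5 kcal/mol (how far that span reaches from its median); that margin is on the change of level alone. For this step the rule yields -7.2 kcal/mol plus 2.6 kcal/mol, that is -4.6 kcal/mol, where ωB97M-V/def2-TZVP gives -4.1 kcal/mol; the difference, 0.5 kcal/mol, is inside the margin.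

How often such an estimate holds was counted on some computed cases of the class; for further cases it may hold less often.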